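Bonds to make and break in `CO[CH:8]=[C:4]=O.CC(C)[CH:7]=[C:5]=O>>CO[C@@H:8]1[C:4](=O)[C@H:7](C(C)C)[C:5]1=O`: C8-C5 and C4-C7 form, and no bond breaks outright. C8-C4 drops to a single bond. C7-C5 drops to a single bond. As drawn, from left to right, this step is a [2+2] cycloaddition of two ketenes to a cyclobutane-1,3-dione.

The molecule on the left is methoxyketene. Its backbone runs C8, then C4, then an oxygen: C8 is double-bonded to C4, and C4 is double-bonded to that oxygen. C8 carries one hydrogen and the methoxy group, whose oxygen is attached directly to C8. C4 carries no hydrogen and no substituent, only its two double bonds. The other molecule is isopropylketene. Here C7 is double-bonded to C5, and C5 is double-bonded to an oxygen. C7 carries one hydrogen and the isopropyl group, attached through that group's methine carbon. C5 has no hydrogen and no substituent either.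

The pairing crosses over: C8, the substituted carbon of methoxyketene, bonds to C5, the carbonyl carbon of isopropylketene, and C7, the substituted carbon of isopropylketene, bonds to C4, the carbonyl carbon of methoxyketene. Neither ketene oxygen takes part in a new bond, and no hydrogen moves.

New in the product is a four-membered all-carbon ring, with C8, C4, C7 and C5 in that ring order and the two new bonds on opposite edges. C4 and C5 are now ring carbonyl carbons, each keeping its oxygen. C8 and C7 are drawn as stereocentres, with the methoxy group on C8 and the isopropyl group on C7.

Barriers from the separated molecules, in electronic energy, in the gas phase, on geometries optimised at B3LYP-D3(BJ)/def2-SVP. +5.5 kcal/mol: by so much this step's barrier moves from B3LYP-D3(BJ)/def2-SVP, 9.3 kcal/mol, to ωB97M-V/def2-TZVP, 14.8 kcal/mol. Among the 99 steps of its class computed alike the median move is +4.6 kcal/mol; between +3.6 kcal/mol and +5.9 kcal/mol lie eight of ten: this step lies inside that span. For a next step of this class computed alike: add the class's median to the barrier at B3LYP-D3(BJ)/def2-SVP and allow for 1.3 kcal/mol: in eight of ten or more of these steps the sum lay that near the barrier at ωB97M-V/def2-TZVP. This step's own sum, 13.9 kcal/mol, misses its barrier at ωB97M-V/def2-TZVP by 0.9 kcal/mol: within the allowance; without the median added the miss is 5.5 kcal/mol; this step is itself among the 99 steps counted.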